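A: Look at `C[C@@:6](C(F)(F)F)([CH2:7][CH:8]=[CH2:9])[CH:5]=[CH2:2]` as drawn. C6 is a quaternary carbon. It carries a methyl group, a trifluoromethyl group, the vinyl arm that begins at C5 and the allyl arm that begins at C7.

B: And the two chain ends, C2 and C9, are both terminal methylene carbons. What has to change to reach `C/[C:6](C(F)(F)F)=[CH:5]\[CH2:2][CH2:9][CH:8]=[CH2:7]`?

A: C9-C2 forms and C7-C6 breaks. In the same step C6-C5 rises to a double bond and C8-C7 rises to a double bond, while C5-C2 drops to a single bond and C9-C8 drops to a single bond. In the transition state the reacting atoms form a ring of six atoms, a chair.

B: What would someone say who had only the structures?

A: The forecaster reasoned that the four groups on C6 push the reactant upward in energy, so that the bond to be broken should already be weakened. It reasoned, mistakenly, that the trifluoromethyl group should also stabilise whatever radical or charge character develops at C6; that group stabilises negative charge, but destabilises positive charge and gives a radical little or no help. The barrier was therefore expected to lie somewhat below that of the unsubstituted diene.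

B: And the energy balance of the step?

A: The forecaster argued that the product should profit from a trisubstituted alkene in place of a terminal one, and that losing the quaternary centre should help too. It thought that the trifluoromethyl group would sit slightly less comfortably on a trigonal carbon. On balance a clearly downhill step was expected.

B: Then fix the convention.

A: Here energies are given in electronic energy at ωB97M-V/def2-TZVP//B3LYP-D3(BJ)/def2-SVP in the gas phase, unless something else is named, and a barrier is counted from the reactant at its lowest located minimum. For this saddle point the calculation finds a 38.2 kcal/mol barrier in electronic energy above the reactant at its lowest located minimum at ωB97M-V/def2-TZVP//B3LYP-D3(BJ)/def2-SVP in the gas phase.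

B: On the height of that climb, the blind forecast of 31.0 kcal/mol for the barrier in electronic energy above the reactant at its lowest located minimum at ωB97M-V/def2-TZVP//B3LYP-D3(BJ)/def2-SVP in the gas phase was 7.2 kcal/mol too low. The balance between the two sides?

A: It comes out as a -0.5 kcal/mol reaction energy in electronic energy between the separate, relaxed molecules of the two sides at ωB97M-V/def2-TZVP//B3LYP-D3(BJ)/def2-SVP in the gas phase. The blind forecast of -6.0 kcal/mol for the reaction energy in electronic energy between the separate, relaxed molecules of the two sides at ωB97M-V/def2-TZVP//B3LYP-D3(BJ)/def2-SVP in the gas phase was 5.5 kcal/mol too low.

B: Now the other kinds of energy. Remind me of the nearest one.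

A: Zero-point energy is the vibrational energy that a molecule keeps even in its lowest vibrational state. With it included, going from electronic energy to electronic energy with zero-point energy at B3LYP-D3(BJ)/def2-SVP in the gas phase moves the barrier, counted from the reactant at its lowest located minimum, by 0.8 kcal/mol, which counts as about the same. One kind further, going from electronic energy to enthalpy at B3LYP-D3(BJ)/def2-SVP in the gas phase lowers the barrier, counted from the reactant at its lowest located minimum, by 1.4 kcal/mol.

B: And free energy?

A: The harmonic treatment yields a 38.7 kcal/mol barrier in free energy (harmonic, 1 atm) above the reactant at its lowest located minimum at ωB97M-V/def2-TZVP//B3LYP-D3(BJ)/def2-SVP in the gas phase. Treating the low modes differently and changing the standard state leads to a 38.2 kcal/mol barrier in free energy (low modes after Grimme, 1 M) above the reactant at its lowest located minimum at ωB97M-V/def2-TZVP//B3LYP-D3(BJ)/def2-SVP in the gas phase.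

B: Is there another starting point for the count?

A: Yes, the path's own end, and from there the same saddle point stands as a 37.3 kcal/mol barrier in electronic energy above the minimum at the reactant end of the path at ωB97M-V/def2-TZVP//B3LYP-D3(BJ)/def2-SVP in the gas phase.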